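In `C[N+:3](=[CH2:7])[N-:6]C(=O)C(F)(F)F.Fc1ccc([C:8]#[CH:9])cc1>>C[N:3]1[CH2:7][CH:9]=[C:8](c2ccc(F)cc2)[N:6]1C(=O)C(F)(F)F`, nitrogen N6 bears a formal negative charge and the trifluoroacetyl group. Its neighbour N3 bears a formal positive charge and a methyl group, and it is double-bonded to the methylene carbon C7. In the other partner, the triple bond C9-C8 has a hydrogen on C9 and the fluorophenyl ring on C8.

Which bonds must change? C7-C9 and N6-C8 form, C9-C8 drops to a double bond, and C7-N3 drops to a single bond. The drawn product is a five-membered ring. As drawn, from left to right, this step is a 1,3-dipolar cycloaddition of an azomethine imine to an alkyne.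

What should the trifluoroacetyl group do to this step? The forecaster reasoned that the group spreads the negative charge of N6 into its carbonyl. It thought that this less nucleophilic dipole would face a raised barrier. The forecaster argued that N6 gives up part of that delocalisation in the ring, which should trim the driving force. The forecaster still expected a strongly exothermic step because two new sigma bonds would replace a pi bond and a charge-separated dipole.

How high is the saddle point? Unless something else is named, barriers are counted from the separated molecules and given in electronic energy, in the gas phase, at ωB97M-V/def2-TZVP//B3LYP-D3(BJ)/def2-SVP. The calculation gives a barrier of 12.1 kcal/mol in electronic energy above the separated molecules at ωB97M-V/def2-TZVP//B3LYP-D3(BJ)/def2-SVP in the gas phase. The blind forecast of 18.0 kcal/mol for the barrier in electronic energy above the separated molecules at ωB97M-V/def2-TZVP//B3LYP-D3(BJ)/def2-SVP in the gas phase was 5.9 kcal/mol too high.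

Does that figure depend on where the count begins? The same saddle point carries a barrier of 16.1 kcal/mol in electronic energy above the complex of the two partners at ωB97M-V/def2-TZVP//B3LYP-D3(BJ)/def2-SVP in the gas phase. Counted from the complex of the two partners the barrier in electronic energy at B3LYP-D3(BJ)/def2-SVP in the gas phase is 6.7 kcal/mol higher than counted from the separated molecules. Keep basis-set superposition in mind: with a double-zeta basis, partners that sit close use each other's basis functions, so the complex and the saddle point both come out a few kcal/mol too low relative to the separated molecules.

What do other levels make of the same structures? Keeping the structures of the saddle point and of the minima on both sides as B3LYP-D3(BJ)/def2-SVP gave them, the barrier in electronic energy above the separated molecules in the gas phase is 4.5 kcal/mol at B3LYP-D3(BJ)/def2-SVP, 3.1 kcal/mol at B3LYP-D3(BJ)/6-31G(d), 8.9 kcal/mol at B3LYP-D3(BJ)/def2-TZVP, 8.0 kcal/mol at PBE0-D3(BJ)/def2-TZVP and 12.1 kcal/mol at ωB97M-V/def2-TZVP. Each shift can be read against the geometry's own level. From B3LYP-D3(BJ)/def2-SVP to B3LYP-D3(BJ)/6-31G(d)//B3LYP-D3(BJ)/def2-SVP the barrier, counted from the separated molecules, falls by 1.4 kcal/mol; both barriers are in electronic energy in the gas phase. Likewise, from B3LYP-D3(BJ)/def2-SVP to B3LYP-D3(BJ)/def2-TZVP//B3LYP-D3(BJ)/def2-SVP the barrier, counted from the separated molecules, rises by 4.4 kcal/mol; both barriers are in electronic energy in the gas phase. On the same reference, from B3LYP-D3(BJ)/def2-SVP to PBE0-D3(BJ)/def2-TZVP//B3LYP-D3(BJ)/def2-SVP the barrier, counted from the separated molecules, rises by 3.5 kcal/mol; both barriers are in electronic energy in the gas phase.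

Where does the step lead? The step has a reaction energy that comes to -49.4 kcal/mol in electronic energy between the minima at the two ends of the path at ωB97M-V/def2-TZVP//B3LYP-D3(BJ)/def2-SVP in the gas phase. The path also shows a reaction energy that comes to -48.3 kcal/mol in electronic energy between the minima at the two ends of the path at B3LYP-D3(BJ)/def2-SVP in the gas phase. The two sides carry a reaction energy that comes to -58.3 kcal/mol in electronic energy between the separate, relaxed molecules of the two sides at ωB97M-V/def2-TZVP//B3LYP-D3(BJ)/def2-SVP in the gas phase. The blind forecast of -48.0 kcal/mol for the reaction energy in electronic energy between the separate, relaxed molecules of the two sides at ωB97M-V/def2-TZVP//B3LYP-D3(BJ)/def2-SVP in the gas phase was 10.3 kcal/mol too high.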